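`CCC[C:7]1=[CH:1][CH2:9][S:5](=O)(=O)[CH2:8][CH:6]=[C:4]1C>>CCC/[C:7]([CH:1]=[CH2:9])=[C:4](\C)[CH:6]=[CH2:8].O=[S:5]=O`

`CCOC(=O)[C:7]1=[CH:1][CH2:9][S:5](=O)(=O)[CH2:8][CH:6]=[C:4]1C>>CCOC(=O)/[C:7]([CH:1]=[CH2:9])=[C:4](\C)[CH:6]=[CH2:8].O=[S:5]=O`

The two reactions drawn here belong to one class: read from left to right, each is a cheletropic loss of sulfur dioxide from a 2,7-dihydrothiepine 1,1-dioxide to a hexa-1,3,5-triene whose middle double bond is cis along the chain.

The single change between the two structures is the group on C7: a propyl chain in the propyl member, and in the ethoxycarbonyl member an ethoxycarbonyl group joined to the ring through its carbonyl carbon. Each reactant is a seven-membered ring of six carbons and one sulfur atom, and that sulfur atom bears two oxygens. In both members S5 stands between the methylene carbons C9 and C8, C1 is double-bonded to C7, C4 is double-bonded to C6, and a single bond joins C7 to C4, which carries a methyl group. The reaction breaks two bonds, C9-S5 and C8-S5. In the same step C9-C1, C7-C4 and C6-C8 each rise to a double bond, while C1-C7 and C4-C6 each drop to a single bond. C7 is bonded to neither C9 nor C8, the two carbons that lose sulfur; it lies next to C1 and C4 and is an end of both C1-C7 and C7-C4, whose drawn orders change. Each organic product is a triene whose six-carbon chain runs from C9 through C1, C7, C4 and C6 to C8, and S5 departs with its two oxygens as sulfur dioxide.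

No structure is optimised anew for either level: the geometries are those of B3LYP-D3(BJ)/def2-SVP; the zero of both barriers is the reactant at its lowest located minimum; gaps of 1.0 kcal/mol or less are left uncalled; electronic energy and the gas phase hold for every barrier here.

For the propyl member the barrier at B3LYP-D3(BJ)/def2-SVP is 24.1 kcal/mol, for the ethoxycarbonyl member it is 22.6 kcal/mol, a gap of 1.5 kcal/mol with the ethoxycarbonyl member as the lower.

At ωB97M-V/def2-TZVP the calculation gives 40.8 kcal/mol for the propyl member and 39.8 kcal/mol for the ethoxycarbonyl member, a gap of 1.0 kcal/mol: too close to call.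

From B3LYP-D3(BJ)/def2-SVP to ωB97M-V/def2-TZVP the propyl member's barrier moves by +16.7 kcal/mol and the ethoxycarbonyl member's by +17.2 kcal/mol; taken as the ethoxycarbonyl member's barrier less the propyl member's, the gap is -1.5 kcal/mol at B3LYP-D3(BJ)/def2-SVP and -1.0 kcal/mol at ωB97M-V/def2-TZVP, a move of 0.5 kcal/mol.

With 128 pairs of 92 reactions of this class counted, the sizes of the moves have these medians: 17.0 kcal/mol for a barrier, 0.4 kcal/mol for a gap; for eight of ten gaps the move is 0.6 kcal/mol or less; 67 of the pairs have a gap that is called at B3LYP-D3(BJ)/def2-SVP: at ωB97M-V/def2-TZVP the order is kept in 59 of these, turned round in none and too close to call in 8; the count holds this pair too.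

When a further pair of the class is taken up, the gap at B3LYP-D3(BJ)/def2-SVP stands for the gap at ωB97M-V/def2-TZVP, give or take 0.6 kcal/mol in eight cases of ten; a single barrier is another matter: its median move, 17.0 kcal/mol, is at least twice the gap's, 0.4 kcal/mol; the 0.6 kcal/mol comes from the spread of the gaps' moves and holds nothing of the error of either level.

The gap of this pair moves by 0.5 kcal/mol, which lies within the 0.6 kcal/mol of eight in ten; the pair's order, called at B3LYP-D3(BJ)/def2-SVP, comes too close to call at ωB97M-V/def2-TZVP.

How often such an estimate holds was counted on some computed cases of the class; for further cases it may hold less often.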